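The three-atom unit of `COC(OC)[C:6]#[N+:3][S-:5]` runs from C6 through N3 to S5, with a formal plus on N3 and a formal minus on S5. On C6 sits a dimethoxymethyl group: one carbon bearing two methoxy groups and one hydrogen. N3 and S5 carry no substituent at all. The partner `FC(F)(F)[C:8]#[CH:7]` is a terminal alkyne, in which C8 carries a trifluoromethyl group, C7 carries one hydrogen, and a triple bond joins these two carbons. Each reactant therefore offers two ends, and the drawn reaction says which end meets which: `COC(OC)[C:6]#[N+:3][S-:5].FC(F)(F)[C:8]#[CH:7]>>COC(OC)[c:6]1[n:3][s:5][cH:7][c:8]1C(F)(F)F`.

Reading that equation forward, C6-C8 forms and S5-C7 forms, so two new bonds form and a new ring closes. The carbon end of the three-atom unit is paired with the alkyne carbon that bears the trifluoromethyl group, and the sulfur end with the alkyne carbon that bears hydrogen. Nothing leaves: every atom of both reactants stands in the product. The ring of `COC(OC)[c:6]1[n:3][s:5][cH:7][c:8]1C(F)(F)F` has five atoms, and a walk round it passes from C6 to N3, to S5, to C7, to C8 and back to C6. The dimethoxymethyl group stays on C6 and the trifluoromethyl group stays on C8, so these two groups stand on neighbouring ring atoms, while the hydrogen on C7 stands on the ring carbon bonded to S5. The formal plus and minus of the reactant are absent from the drawn product, where N3 and S5 are neutral and bonded to each other. How high is the barrier to this step?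

No structure was relaxed in a solvent: each number there rests on single points at the gas-phase geometries and is set against the gas phase; energies are electronic, at B3LYP-D3(BJ)/def2-SVP, the barrier counted from the complex of the two partners; 0.5 kcal/mol or less counts as about the same. For the step as drawn, the calculation gives a barrier of 9.8 kcal/mol in the gas phase. With the conductor-like model, acetonitrile raises the barrier by 0.4 kcal/mol; toluene raises it by 0.2 kcal/mol: both count as about the same as in the gas phase. With SMD, acetonitrile raises the barrier by 0.4 kcal/mol; toluene raises it by 0.4 kcal/mol: both count as about the same as in the gas phase. Which of the two continuum models is used, the conductor-like one or SMD, moves the barrier by no more than 0.5 kcal/mol for either solvent. Charges are IAO charges. The labelled atoms are C6, N3 and S5 of the three-atom unit and C7 and C8 of the alkyne; C6-C8 and S5-C7 are the new bonds, and C6-N3 and C8-C7 are drawn as triple bonds in the reactants and as ring bonds in the product. At the transition state the labelled atoms bear about as much charge, signs aside, as at the reactant end of the path. Of every 100 steps computed alike whose labelled atoms bear about as much charge, signs aside, at the transition state, acetonitrile in the conductor-like model lowers the barrier in 51, leaves it about the same in 33 and raises it in 16: this step is one of the 33 with about the same barrier; in SMD acetonitrile leaves this step's barrier about the same.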